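`c1ccc(O[C:6]([CH:7]=[C:3]=[O:1])=[O:2])cc1.[CH:5]#[CH:4]`

The bonds to account for are O2-C5 and C3-C4, both to be made, in this reaction: `c1ccc(O[C:6]([CH:7]=[C:3]=[O:1])=[O:2])cc1.[CH:5]#[CH:4]>>c1ccc(O[c:6]2[cH:7][c:3](=[O:1])[cH:4][cH:5][o:2]2)cc1`.

The step drawn here, read from left to right, is a [4+2] cycloaddition of an alpha-oxoketene with an alkyne to a 4H-pyran-4-one.

What stands on each side? One partner is `[O:1]=[C:3]=[CH:7][C:6](=[O:2])Oc1ccccc1`, a phenyl ester whose carbonyl carbon C6 also carries C7, the carbon that opens a ketene unit ending in C3 and O1. The other partner is `[CH:5]#[CH:4]`, acetylene, with C4 and C5 as its two carbons. The product side holds one molecule, `O=c1ccoc(Oc2ccccc2)c1`. It contains a new six-membered ring with one ring oxygen, one ring carbonyl group and a phenoxy group on a ring carbon.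

Which bonds are new, and which are gone? O2-C5 forms between the ester carbonyl oxygen and one acetylene carbon. C3-C4 forms between the central ketene carbon and the other acetylene carbon. No bond breaks outright in the drawing. O2-C6 drops to a single bond, and C7-C3 drops to a single bond. C6-C7 rises to a double bond. C5-C4, a triple bond on the left, is drawn double on the right.

What sits at the reacting atoms? C3 bears the carbonyl oxygen O1 and is bonded to C7, which carries one hydrogen. C4 and C5 carry one hydrogen each. O2 is bonded to C6, the carbon that bears the phenoxy group.

The geometries come from B3LYP-D3(BJ)/def2-SVP and stay the same at both levels; the energies are electronic, in the gas phase; by reaction energy is meant the difference between the separate, relaxed molecules of the two sides.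

The reaction energy of this step is -46.2 kcal/mol at B3LYP/def2-SVP, -51.4 kcal/mol at B3LYP-D3(BJ)/def2-SVP: the reaction energy shifts by -5.2 kcal/mol.

Within the class, over 277 counted steps, the same change of level shifts the reaction energy by -6.0 kcal/mol in the median, by -7.2 kcal/mol to -4.8 kcal/mol in eight of ten; this step is among those counted and lies inside that span.

Given a further step of the class, take 6.0 kcal/mol off its reaction energy at B3LYP/def2-SVP to estimate the one at B3LYP-D3(BJ)/def2-SVP, allowing 1.2 kcal/mol (how far that span reaches from its median); it is the shift's spread that the margin measures: how near either level comes to the true value is another matter.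

Worked on this step, -46.2 kcal/mol less 6.0 kcal/mol makes -52.2 kcal/mol; the value computed at B3LYP-D3(BJ)/def2-SVP is -51.4 kcal/mol, a gap of 0.8 kcal/mol, inside the margin.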